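`C1COC([c:8]2[n:4][n:10][cH:2][n:6][n:11]2)O1.[CH:3]#[CH:5]>>C1COC([C@:8]23[N:4]=[N:10][C@H:2]([N:6]=[N:11]2)[CH:3]=[CH:5]3)O1`

`C1CC1[c:8]1[n:4][n:10][cH:2][n:6][n:11]1.[CH:3]#[CH:5]>>C1CC1[C@@:8]12[N:4]=[N:10][C@@H:2]([N:6]=[N:11]1)[CH:3]=[CH:5]2`

Read from left to right, both reactions drawn here are of one class: each is a Diels-Alder reaction of an azine with an alkyne.

The single change between the two structures is the group on C8, one of the two ring carbons that gains a new bond. In the 1,3-dioxolan-2-yl member this group is a ring of five atoms, three carbons and two oxygens, attached through the carbon that lies between the oxygens. In the cyclopropyl member it is a ring of three carbons, attached through one of them. Each azine is a tetrazine, a six-membered ring of two carbons and four nitrogens, and the alkyne in both reactions is acetylene. Around the ring the atoms run C8, N4, N10, C2, N6, N11, and C2 carries a hydrogen. Two bonds form, C2-C3 and C8-C5, and no bond is drawn as breaking. The triple bond C3-C5 becomes a double bond. Each of C2-N6, C2-N10, N4-C8 and N11-C8 drops to a single bond, while N10-N4 and N6-N11 each rise to a double bond. Each product is bicyclic: C2 and C8 are bridgeheads joined by three bridges of two atoms, namely N10-N4, N6-N11 and C3-C5, with the varied group on C8 and the hydrogen on C2.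

Two barriers that lie 1.0 kcal/mol or less apart count as too close to call; either member's barrier starts from the separated molecules; every barrier below is an electronic energy in the gas phase; both levels use one set of geometries, optimised at B3LYP-D3(BJ)/def2-SVP.

The barriers at B3LYP-D3(BJ)/def2-SVP are 10.7 kcal/mol for the 1,3-dioxolan-2-yl member and 14.8 kcal/mol for the cyclopropyl member, a gap of 4.1 kcal/mol with the 1,3-dioxolan-2-yl member as the lower.

At B3LYP-D3(BJ)/def2-TZVP the calculation gives 14.3 kcal/mol for the 1,3-dioxolan-2-yl member and 17.3 kcal/mol for the cyclopropyl member; the 1,3-dioxolan-2-yl member's is the lower by 3.0 kcal/mol.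

The barriers move by +3.6 kcal/mol for the 1,3-dioxolan-2-yl member and by +2.5 kcal/mol for the cyclopropyl member between B3LYP-D3(BJ)/def2-SVP and B3LYP-D3(BJ)/def2-TZVP; the gap between the two, counted as the cyclopropyl member's barrier less the 1,3-dioxolan-2-yl member's, changes from +4.1 kcal/mol to +3.0 kcal/mol, by 1.1 kcal/mol.

With 50 pairs of 50 reactions of this class counted, a single barrier moves by a median of 2.9 kcal/mol, the gap of a pair by a median of 0.4 kcal/mol, signs left aside; eight of ten gaps stay within 0.9 kcal/mol; 22 of the pairs have a gap that is called at B3LYP-D3(BJ)/def2-SVP: at B3LYP-D3(BJ)/def2-TZVP the order is kept in 17 of these, turned round in none and too close to call in 5; this pair is one of those counted.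

For a further pair of this class, the gap at B3LYP-D3(BJ)/def2-SVP carries over to B3LYP-D3(BJ)/def2-TZVP as it is, within 0.9 kcal/mol in eight cases of ten; a single barrier is another matter: its median move, 2.9 kcal/mol, is at least twice the gap's, 0.4 kcal/mol; none of these numbers says how accurate either level is.

Worked on this pair: a move of 1.1 kcal/mol, beyond the allowance of 0.9 kcal/mol; and the order stands: the lower barrier is the 1,3-dioxolan-2-yl member's at B3LYP-D3(BJ)/def2-SVP and at B3LYP-D3(BJ)/def2-TZVP.

How often such an estimate holds was counted on some computed cases of the class; for further cases it may hold less often.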